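On seeing `C=[CH:1][C:6](=O)[NH:4]C(C)N` beside `CC(N)[N:4]=[C:6]=O` and `C=[CH2:1]`, the forecaster pictured one elimination through a tight ring. Whether that thought can carry numbers is the thing to test, and the drawn structures come before any number.

What must change? H4 sits on the amide nitrogen N4 in the reactant and on the vinylic carbon C1 in ethylene. N4-H4 breaks and C1-H4 forms. C1 is joined to the carbonyl carbon C6 in the reactant and is free of it in the products; C6-C1 breaks. N4-C6 rises to a double bond in the isocyanate. The reacting atoms C1, C6, N4 and H4 form a ring of four atoms at the transition state.

The forecaster reasoned that a hydrogen shift of this kind coupled to carbon-carbon cleavage is orbitally awkward. It reasoned that the hydrogen has to travel between two atoms that are not neighbours, and that the carbon-carbon bond to be cut is a strong one. The forecaster thought that the nitrogen lone pair pushing toward the carbonyl carbon would give some relief. A barrier typical of thermal four-centre retro-additions was what it expected. The forecaster judged that the products lie above the reactant, so the saddle point should be displaced toward them. It expected C6-C1 to be stretched a good way beyond its single-bond length, and it expected N4-H4 to be lengthened as well. The forecaster concluded that bond breaking would be advanced and product character would prevail, and so it guessed a late transition state.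

How long are these bonds at the start? The optimised reactant has N4-H4 measuring 1.01 Å at the reactant end of the path and C6-C1 measuring 1.50 Å. Where does the hydrogen stand at the saddle point? There the structure shows C1-H4 measuring 1.26 Å at the transition state and N4-H4 measuring 1.52 Å. The forecast of 1.35 Å for N4-H4 was 0.17 Å too short. And the carbon-carbon bond? The same structure has C6-C1 measuring 1.73 Å. On this distance, the forecast of 2.15 Å for C6-C1 was 0.42 Å too long.

Is this point a genuine saddle, and what moves in it? It carries a single imaginary frequency of 1230i cm-1. Within that mode, N4-H4 makes up 52% of the stretching of the three forming and breaking bonds in the imaginary mode, while C1-H4 makes up 46% of the stretching of the three forming and breaking bonds in the imaginary mode and C6-C1 makes up 3% of the stretching of the three forming and breaking bonds in the imaginary mode.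

Lengths alone do not say how much bonding remains, and for that a definition is needed: the bond orders are of Wiberg's kind, in the IAO basis and the charges are IAO charges, at B3LYP-D3(BJ)/def2-SVP. Counted this way, N4-H4 has covered 71% of the way to its product bond order at the transition state, and C6-C1 has covered 39% of the way to its product bond order. For the new bond to carbon, C1-H4 has covered 52% of the way to its product bond order. The bond that becomes the cumulated double bond shows a bond order of 1.49 for N4-C6. Does charge gather on the carbon that receives the hydrogen? The calculation assigns C1 with a charge of -0.17 e at the reactant end of the path and C1 with a charge of -0.31 e at the transition state. What does the ring say as a whole? Here the three forming and breaking bonds have made 54% of their change in bond order on average, and the path runs in one stage. Regarding the place of the saddle point along the path, the blind forecast that the transition state would be late does not hold: the transition state is central.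

What remains is the height, and a height needs a convention: barriers are counted from the minimum at the reactant end of the path; unless something else is named they are given in electronic energy, in the gas phase, at ωB97M-V/def2-TZVP//B3LYP-D3(BJ)/def2-SVP. The far end of the path comes with a reaction energy in electronic energy between the minima at the two ends of the path at ωB97M-V/def2-TZVP//B3LYP-D3(BJ)/def2-SVP in the gas phase that comes to 16.5 kcal/mol. How much hangs on the functional? The level of the geometry itself yields a 76.7 kcal/mol barrier in electronic energy above the minimum at the reactant end of the path at B3LYP-D3(BJ)/def2-SVP in the gas phase. A second functional on the same structures returns an 80.6 kcal/mol barrier in electronic energy above the minimum at the reactant end of the path at M06-2X/def2-TZVP//B3LYP-D3(BJ)/def2-SVP in the gas phase. The reference level puts the climb at a 79.9 kcal/mol barrier in electronic energy above the minimum at the reactant end of the path at ωB97M-V/def2-TZVP//B3LYP-D3(BJ)/def2-SVP in the gas phase. The blind forecast of 62.0 kcal/mol for the barrier in electronic energy above the minimum at the reactant end of the path at ωB97M-V/def2-TZVP//B3LYP-D3(BJ)/def2-SVP in the gas phase was 17.9 kcal/mol too low.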